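`Fc1c(F)c(F)c([N:9]=[N+:5]=[N-:7])c(F)c1F.CCS(=O)(=O)[C:8]#[N:3]`

A pentafluorophenyl ring sits on N9 and an ethylsulfonyl group sits on C8; you can read both straight off the drawing: `Fc1c(F)c(F)c([N:9]=[N+:5]=[N-:7])c(F)c1F.CCS(=O)(=O)[C:8]#[N:3]>>CCS(=O)(=O)[c:8]1[n:9](-c2c(F)c(F)c(F)c(F)c2F)[n:5][n:7][n:3]1`. As drawn, from left to right, this step is a 1,3-dipolar cycloaddition of an organic azide to a cyano group.

What are the two molecules on the left? One is the azide, a chain of three nitrogens, N9, N5 and N7, with a formal plus charge on the inner atom N5 and a formal minus charge on the terminal atom N7. Its six-membered carbon ring is joined to N9 through one carbon, and each of the other five ring carbons bears one fluorine. The other molecule holds the cyano group: C8 and N3 are joined by a triple bond, N3 is the terminal atom, and C8 is bonded to a sulfur that also carries two oxygens and an ethyl group.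

And the right-hand side? You find one molecule, with no formal charges, built around a five-membered ring of four nitrogens and one carbon, running C8, N9, N5, N7, N3 and back to C8.

Which bonds are new? There are two. N9-C8 forms between the aryl-bearing end of the azide chain and the cyano carbon, and N7-N3 forms between the terminal nitrogen of the azide and the cyano nitrogen.

Which bonds are gone? The drawing shows none broken. The triple bond C8-N3 stands on the right as a ring bond, and N5-N7, drawn double on the left, is a ring bond too.

A reaction energy is the difference between the separate, relaxed molecules of the two sides; one set of geometries, optimised at B3LYP-D3(BJ)/def2-SVP, serves both levels; all energies are electronic energies in the gas phase. From M06-2X/def2-TZVP to ωB97M-V/def2-TZVP this step's reaction energy goes from -31.4 kcal/mol to -36.2 kcal/mol; that is a shift of -4.8 kcal/mol. For this class (31 counted steps), the median shift is -3.2 kcal/mol, with eight of ten between -4.2 kcal/mol and -2.4 kcal/mol; among those counted, this step lies under that span. For a further step in this class, the reaction energy at ωB97M-V/def2-TZVP is estimated as the one at M06-2X/def2-TZVP less 3.2 kcal/mol, usually to within 1.0 kcal/mol, as far as that span reaches from the median; what the margin covers is the shift's spread among the counted steps, not the error of either level. Applied to this step, the rule turns -31.4 kcal/mol into -34.6 kcal/mol (less 3.2 kcal/mol), where ωB97M-V/def2-TZVP gives -36.2 kcal/mol; the difference, 1.6 kcal/mol, is outside the margin; the rule aside, 4.8 kcal/mol separates the value at M06-2X/def2-TZVP from the value at ωB97M-V/def2-TZVP.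

How often such an estimate holds was counted on some computed cases of the class; for further cases it may hold less often.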